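`CNC(=O)[C@H]1C[C@@:8]2(C(=O)OC)[CH:4]=[CH:7][C@@H:2]1[O:5][C:9]2=O`

C8-C9 and C2-O5 are the two bonds at stake in `CNC(=O)[C@H]1C[C@@:8]2(C(=O)OC)[CH:4]=[CH:7][C@@H:2]1[O:5][C:9]2=O>>CNC(=O)[C@H]1C[C:8](C(=O)OC)=[CH:4][CH:7]=[CH:2]1.O=[C:9]=[O:5]`. The step drawn here, read from left to right, is a retro-Diels-Alder loss of carbon dioxide from the bicyclic adduct of a 2-pyrone and an alkene.

What is the molecule on the left? It is `CNC(=O)[C@H]1C[C@@:8]2(C(=O)OC)[CH:4]=[CH:7][C@@H:2]1[O:5][C:9]2=O`, a bicyclic lactone in which three bridges of two atoms each span the bridgehead carbons C8 and C2. One bridge is the double bond C4-C7, with one hydrogen on each of its carbons. A second is the lactone link, O5 on C2 and C9 on C8, with C9 bearing a carbonyl oxygen as well. The third is a methylene group on C8 and a methine carbon on C2.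

What sits on the bridgeheads and next to them? C8 carries a methyl ester group, C2 a hydrogen, and the methine carbon a methylamide group. Both C8 and C2 are stereocentres in the adduct.

Which bonds are gone on the right? C8-C9 breaks and C2-O5 breaks. The lactone link comes away as one molecule, `O=[C:9]=[O:5]`, made of C9, O5 and the carbonyl oxygen, and O5-C9 rises to a double bond.

What is new in the carbon skeleton? No two atoms that are apart on the left are joined on the right. C8-C4 rises to a double bond, C7-C2 rises to a double bond, and C4-C7 drops to a single bond. The other product is `CNC(=O)[C@@H]1[CH:2]=[CH:7][CH:4]=[C:8](C(=O)OC)C1`, a six-membered carbocycle with two double bonds joined by one single bond. Neither C8 nor C2 is a stereocentre in it.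

Electronic energies in the gas phase are used throughout; one set of geometries, optimised at B3LYP-D3(BJ)/def2-SVP, serves both levels; reaction energies are differences between the separate, relaxed molecules of the two sides. At B3LYP-D3(BJ)/def2-SVP this step's reaction energy is -9.4 kcal/mol; at ωB97M-V/def2-TZVP it is -6.9 kcal/mol, a shift of +2.5 kcal/mol. Over 384 counted steps of this class, the median shift is +1.5 kcal/mol and eight of ten fall between +0.7 kcal/mol and +2.7 kcal/mol; among those counted, this step lies inside that span. With a further step of this class in hand, add 1.5 kcal/mol to its reaction energy at B3LYP-D3(BJ)/def2-SVP to estimate the one at ωB97M-V/def2-TZVP, with a margin of 1.2 kcal/mol, that span's farthest reach from its median; such a margin covers the move from one level to the other and says nothing of the error left at the second. Worked on this step, -9.4 kcal/mol plus 1.5 kcal/mol makes -7.9 kcal/mol; at ωB97M-V/def2-TZVP the calculation gives -6.9 kcal/mol; the two values lie 1.0 kcal/mol apart, inside the margin.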